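`CCC(=O)[C:6](/[CH:1]=[CH:2]\[CH:3]=[CH2:9])=[CH2:8]>>CCC(=O)[C:6]1=[CH:1][CH:2]=[CH:3][CH2:9][CH2:8]1`

`c1ccc(O[C:6](/[CH:1]=[CH:2]\[CH:3]=[CH2:9])=[CH2:8])cc1>>c1ccc(O[C:6]2=[CH:1][CH:2]=[CH:3][CH2:9][CH2:8]2)cc1`

As drawn, from left to right, either reaction is a 6 pi electrocyclic ring closure.

The same six carbon atoms react in both the propanoyl member and the phenoxy member, and they carry the same labels. Each open-chain reactant is a triene with the carbon sequence C8, C6, C1, C2, C3, C9. Its three double bonds join C8 to C6, C1 to C2 and C3 to C9, and C6 and C3 are drawn cis across the central one. The new bond C9-C8 forms between the two methylene ends. No bond breaks. C6-C8 drops to a single bond, C2-C1 drops to a single bond and C9-C3 drops to a single bond, while C1-C6 rises to a double bond and C3-C2 rises to a double bond.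

The one group that differs stands on C6. In the propanoyl member, C6 carries the carbonyl carbon of a propanoyl group; in the phenoxy member, it carries an oxygen atom that bears a phenyl ring. C6 is an inner atom of the triene, directly bonded to C8, one of the two atoms joined by the new bond. Each product is a six-membered ring with two double bonds. These lie between C6 and C1 and between C2 and C3, and the group remains on C6.

No lower barrier is named where the two lie within 1.0 kcal/mol; both levels use one set of geometries, optimised at B3LYP-D3(BJ)/def2-SVP; all barriers here are electronic energies in the gas phase; either member's barrier starts from the reactant at its lowest located minimum.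

At M06-2X/def2-TZVP the barrier is 25.8 kcal/mol for the propanoyl member and 29.5 kcal/mol for the phenoxy member; between the two lies a gap of 3.7 kcal/mol, the propanoyl member being the lower.

The barriers at ωB97M-V/def2-TZVP are 25.8 kcal/mol for the propanoyl member and 29.3 kcal/mol for the phenoxy member; between the two lies a gap of 3.5 kcal/mol, the propanoyl member being the lower.

Going from M06-2X/def2-TZVP to ωB97M-V/def2-TZVP, the barrier of the propanoyl member moves by 0.0 kcal/mol, that of the phenoxy member by -0.2 kcal/mol; with its sign, as the phenoxy member's barrier less the propanoyl member's, the gap reads +3.7 kcal/mol and then +3.5 kcal/mol: a move of 0.2 kcal/mol.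

Across 108 counted pairs of 88 reactions in this class, a gap moves by 0.3 kcal/mol in the median where a barrier moves by 0.2 kcal/mol (sizes alone), and by 0.4 kcal/mol or less in eight pairs of ten; among the 64 pairs with a called gap at M06-2X/def2-TZVP the order is the same at ωB97M-V/def2-TZVP for 50, the other way round for none and too close to call for 14; this pair is one of those counted.

Should a further pair of this class come up, the gap at M06-2X/def2-TZVP stands for the gap at ωB97M-V/def2-TZVP, give or take 0.4 kcal/mol in eight cases of ten; a barrier's own median move, 0.2 kcal/mol, does not exceed a gap's 0.3 kcal/mol; the 0.4 kcal/mol comes from the spread of the gaps' moves and says nothing of the error of either level.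

This pair's own move of the gap, 0.2 kcal/mol, lies within the 0.4 kcal/mol that covers eight cases of ten; the pair's order holds: the propanoyl member has the lower barrier at M06-2X/def2-TZVP and at ωB97M-V/def2-TZVP.

How often such an estimate holds was counted on some computed cases of the class; for further cases it may hold less often.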